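The forecaster could see the structures, the bonds that change, the level and the medium. It could see no number of the calculation. I begin with the same drawing: `c1(NC(C)C)n[c:5](c(SC)c(n1)N1CCN(C)CC1)[Cl:2].C[S-:6]>>N1(c2c(SC)[c:5](nc(NC(C)C)n2)[S:6]C)CCN(CC1)C.[Cl-:2]`.

The change drawn is an attack of an anionic nucleophile on a halogen-bearing aromatic carbon.

I read the structures step by step. S6 of the methanethiolate carries the negative charge. The ring carbon C5 bears Cl2. Its ring neighbours are a nitrogen and the carbon with the methylthio group. The ring also bears a piperazinyl group and an isopropylamino group. The C5-S6 bond forms. The C5-Cl2 bond breaks.

Now the forecaster's reasoning on the height. The forecaster reasoned that this pyrimidine was poorly activated. It thought that the piperazinyl nitrogen and the isopropylamino group donated strongly into the ring. It reasoned that this would raise the energy of any anionic adduct. The forecaster expected little electronic help from the methylthio group. The forecaster assumed that the anion would begin bound to the substrate. That binding would have to be partly given up at the ring carbon. The forecaster judged the methanethiolate a soft and only moderately basic nucleophile, so its attack should cost energy.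

Next, its reasoning on the geometry. The forecaster pictured a fairly central transition state. It expected the C5-S6 bond to be well formed but longer than in the product. It expected the C5-Cl2 bond to be clearly stretched. The forecaster reasoned that the deactivated ring could not hold the added charge, and that it would push chloride out as sulfur arrived.

That is the whole forecast. I turn to the calculation.

Behind both energies and geometries stands OrbMol v2, which is a neural network potential.

The measure is gas-phase electronic energy, from the complex of the two partners.

I take the energy question now. The climb comes out as a 12.0 kcal/mol barrier. The start is one located arrangement of the partners, in one conformer, which need not be the lowest.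

The blind forecast of 20.0 kcal/mol for the barrier proved 8.0 kcal/mol too high.

For the whole step, the calculation finds a reaction energy that comes to -35.6 kcal/mol from start to end of the path, where the products remain together as one complex.

The bonds are next. GFN2-xTB gave both the charges and the Wiberg bond orders.

I take the sulfur side now. The product has C5-S6 of length 1.77 Å at the product end. At the saddle point I read a C5-S6 bond order of 0.37 at the saddle, beside C5-S6 at 2.43 Å at the transition state.

The forecast of 2.15 Å for C5-S6 turned out 0.28 Å too short.

I move to the chlorine side. The reactant has C5-Cl2 at 1.75 Å at the start of the path. At the saddle point I read a C5-Cl2 bond order of 0.92 at the transition state, beside a C5-Cl2 distance of 1.77 Å in the transition structure.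

The guess of 2.15 Å for C5-Cl2 lay 0.38 Å too long. The potential was built to copy ωB97M-V/def2-TZVPD. The energy of the saddle point was lowered by three tenths of a kcal/mol, to agree with DFT on related steps.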